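Two molecules, one ring, two ways to close it. I start from the azide `N#CC[N:5]=[N+:2]=[N-:9]` and the alkyne `[CH:6]#[C:3]C#N`. I sort out the atoms. N5 is the nitrogen that carries the methylene group, and N9 is the terminal nitrogen, with N2 between them. C3 carries the cyano group, and C6 carries the hydrogen.

One pairing is `N#CC[N:5]=[N+:2]=[N-:9].N#C[C:3]#[CH:6]>>N#CC[n:5]1[n:2][n:9][cH:6][c:3]1C#N`. There N5-C3 forms and N9-C6 forms. This is the substituted carbon at substituted nitrogen path. The rival pairing is `N#CC[N:5]=[N+:2]=[N-:9].N#C[C:3]#[CH:6]>>N#CC[n:5]1[n:2][n:9][c:3](C#N)[cH:6]1`. There N5-C6 forms and N9-C3 forms. This is the substituted carbon at terminal nitrogen path. The same four atoms react, and the pairing is all that differs.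

Either way I end with a ring of five atoms, three nitrogens and two carbons. In `N#CC[n:5]1[n:2][n:9][cH:6][c:3]1C#N`, N5 is bonded to C3, and the two groups with cyano ends stand on neighbouring ring atoms. In `N#CC[n:5]1[cH:6][c:3](C#N)[n:9][n:2]1`, C3 is bonded to N9, and C6 stands between C3 and N5.

That fixes the bonds. Now I write down what is open. How far have the new bonds come at each transition state? Are the two bonds of a pair equally far along? How high is each barrier? Which pairing has the lower one?

I need a yardstick for bond progress. Bond orders are Wiberg bond orders in the IAO basis, at B3LYP-D3(BJ)/def2-SVP.

I take the pairing with C3 at N5. N5-C3 has covered 20% of the way to its product bond order at the transition state of the substituted carbon at substituted nitrogen path. I look at the other new bond next, and N9-C6 has covered 25% of the way to its product bond order. Do I count those two as apart? N9-C6 and N5-C3 are about equally far along at the transition state of the substituted carbon at substituted nitrogen path.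

Now the rival pairing, with C6 at N5 and C3 at N9. N5-C6 has covered 26% of the way to its product bond order at the transition state of the substituted carbon at terminal nitrogen path. As for the carbon with the cyano group, N9-C3 has covered 18% of the way to its product bond order.

I have both transition states in view, and I turn to heights. Both paths start from the same two molecules. What follows is electronic energy at ωB97M-V/def2-TZVP on geometries from B3LYP-D3(BJ)/def2-SVP in the gas phase wherever nothing else is named, with each barrier counted from the separated molecules. How high is each barrier? In the calculation, going from the substituted carbon at substituted nitrogen path to the substituted carbon at terminal nitrogen path raises the barrier in electronic energy above the separated molecules at ωB97M-V/def2-TZVP//B3LYP-D3(BJ)/def2-SVP in the gas phase by 1.4 kcal/mol, from 17.2 kcal/mol to 18.6 kcal/mol. That gives me the verdict: the substituted carbon at substituted nitrogen path is favoured over the substituted carbon at terminal nitrogen path, of the paths computed.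

Next I set the two transition states side by side, one question at a time. Where do they stand along their paths? The transition state is early in both paths. What about the average progress of the new bonds? The mean share of their change in bond order that the two forming bonds have made at the transition state of the substituted carbon at substituted nitrogen path, 22%, and that at the transition state of the substituted carbon at terminal nitrogen path, 22%, are about the same. And how evenly is each pair of bonds made? The synchronicity at the transition state of the substituted carbon at substituted nitrogen path, 0.91, is larger than that at the transition state of the substituted carbon at terminal nitrogen path, 0.80.

Now I look at the two products. The calculation finds that the reaction energy in electronic energy between the separate, relaxed molecules of the two sides at ωB97M-V/def2-TZVP//B3LYP-D3(BJ)/def2-SVP in the gas phase on the substituted carbon at substituted nitrogen path, -71.8 kcal/mol, is higher than that on the substituted carbon at terminal nitrogen path, -73.4 kcal/mol. A second pair of barriers remains, and here the barrier in electronic energy above the separated molecules at B3LYP-D3(BJ)/def2-SVP in the gas phase on the substituted carbon at terminal nitrogen path, 13.4 kcal/mol, is higher than that on the substituted carbon at substituted nitrogen path, 11.8 kcal/mol.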